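`C=[CH:4][NH:3][CH:1]=[O:8]`

The ring in which the bonds change has four atoms at the saddle point, N3, C1, O8 and C4, and the reaction that passes through it is `C=[CH:4][NH:3][CH:1]=[O:8]>>[H]/[N:3]=[CH:1]/[O:8][CH:4]=C`. Sorted by what happens to the bonds, this step stands with steps that start from one molecule, from two public data sets, recomputed at one level, in which likewise a carbon-oxygen bond forms, a carbon-nitrogen bond breaks, a carbon-nitrogen single bond becomes a double bond and a carbon-oxygen double bond becomes a single bond. For the class it counts which bonds change and which of them share an atom, nothing else in the molecule; no member has more than 10 non-hydrogen atoms.

Notes on the reactant: a formamide with a vinyl group on its nitrogen, one molecule and nothing else in the reaction. N3 is that nitrogen. It carries one hydrogen and has two carbon neighbours, C1 and C4, both on single bonds. C1 is the formyl carbon, with one hydrogen and the double bond to O8. O8 is the carbonyl oxygen and has no other neighbour. C4 is the inner vinyl carbon, with one hydrogen and a double bond to the methylene end of the group.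

Now the changes, all of them on those four atoms. C4-O8 forms: the vinyl carbon takes the carbonyl oxygen as its new neighbour. N3-C4 breaks, which parts the vinyl group from the nitrogen. N3-C1 rises to a double bond. C1-O8 drops to a single bond.

The product is vinyl formimidate, and what is new in it is the oxygen bridge between C1 and C4 and the double bond at N3, which now bears just its hydrogen and C1.

B3LYP-D3(BJ)/def2-SVP for energies, geometries and harmonic frequencies alike, an ideal gas at 298.15 K and 1 atm; in this class one molecule passes through the saddle point, and barriers count from the minimum at the reactant end of the path. To the electronic barrier are added the changes in zero-point energy and thermal enthalpy and the entropy term, which is minus the temperature times the change in entropy. In electronic energy the barrier is 69.7 kcal/mol, in free energy 67.4 kcal/mol: this step's correction comes to -2.3 kcal/mol. Among 111 steps of this class the correction runs from -3.1 kcal/mol to -1.1 kcal/mol in four cases of five, with -2.3 kcal/mol as its median; the step told here lies inside that range. Taking 2.3 kcal/mol off the electronic barrier of each of these steps gave the one in free energy to within 1.2 kcal/mol in at least four cases in five: the margin to keep. Applied here the rule yields 67.4 kcal/mol, the calculation 67.4 kcal/mol; that leaves 0.0 kcal/mol, which is inside the margin.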